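`Fc1cccc([CH2:5][C:4](=[O:1])[N-:3][Cl:6])c1`

Start with what the drawing can vouch for. N3 carries the formal negative charge and also the chlorine, Cl6. Next to it stands the carbonyl carbon C4 with its oxygen O1, and C4 is joined to the methylene carbon C5, which bears a fluorophenyl ring with the fluorine in the meta position. The step as drawn is `Fc1cccc([CH2:5][C:4](=[O:1])[N-:3][Cl:6])c1>>Fc1cccc([CH2:5][N:3]=[C:4]=[O:1])c1.[Cl-:6]`. One bond forms, C5-N3, and two break, C5-C4 and N3-Cl6. As drawn, from left to right, this step is a Hofmann rearrangement of an N-haloamide anion to an isocyanate and a halide ion.

What does that drawing leave open? It shows which bonds change and gives no energy for the change, so anything said at this stage is an expectation. The forecaster reasoned that the climb would reflect the partial breaking of a carbon-carbon bond as the leaving group departed. It thought that the ring beside C5 would stabilise positive character on the migrating carbon. It reasoned that the meta fluorine would temper that help slightly. The forecaster argued that a weak nitrogen-chlorine bond would give way to a strong carbon-nitrogen bond. It expected a cumulated isocyanate and a free chloride to be further gains. The forecaster concluded that the step would run downhill.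

Before any figure can be trusted, one has to ask what kind of figure it is. Unless something else is named, an energy here is an electronic energy at ωB97M-V/def2-TZVP on geometries from B3LYP-D3(BJ)/ma-def2-SVP (with p functions on hydrogen) in a conductor-like polarizable continuum model of water, and a barrier is counted from the reactant at its lowest located minimum; the geometries were optimised in that medium too.

How high, then, is the climb? The saddle point stands at a barrier of 22.0 kcal/mol in electronic energy above the reactant at its lowest located minimum at ωB97M-V/def2-TZVP//B3LYP-D3(BJ)/ma-def2-SVP (with p functions on hydrogen) in a conductor-like polarizable continuum model of water. The blind forecast of 22.0 kcal/mol for the barrier in electronic energy above the reactant at its lowest located minimum at ωB97M-V/def2-TZVP//B3LYP-D3(BJ)/ma-def2-SVP (with p functions on hydrogen) in a conductor-like polarizable continuum model of water is exactly the calculated value and counts as a hit.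

A sceptic asks next where that count begins. One molecule reacts here, so no pair of partners has to be brought together, yet the minimum at the reactant end of the path is a starting point of its own. Counted from there, the calculation yields a barrier of 22.0 kcal/mol in electronic energy above the minimum at the reactant end of the path at ωB97M-V/def2-TZVP//B3LYP-D3(BJ)/ma-def2-SVP (with p functions on hydrogen) in a conductor-like polarizable continuum model of water.

What, then, does the figure owe to the method? To test that, hold the structures still and change only the energy evaluation. Keeping the structures of the saddle point and of the minima on both sides as B3LYP-D3(BJ)/ma-def2-SVP (with p functions on hydrogen) gave them, the barrier in electronic energy above the reactant at its lowest located minimum in a conductor-like polarizable continuum model of water is 14.3 kcal/mol at B3LYP-D3(BJ)/ma-def2-SVP (with p functions on hydrogen), 15.7 kcal/mol at B3LYP-D3(BJ)/def2-TZVP, 22.0 kcal/mol at M06-2X/def2-TZVP and 22.0 kcal/mol at ωB97M-V/def2-TZVP.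

One question remains: where does the step lead, and how far down? The two ends of the path differ by a reaction energy in electronic energy between the minima at the two ends of the path at B3LYP-D3(BJ)/ma-def2-SVP (with p functions on hydrogen) in a conductor-like polarizable continuum model of water that comes to -42.6 kcal/mol. The same two ends also have a reaction energy in electronic energy between the minima at the two ends of the path at ωB97M-V/def2-TZVP//B3LYP-D3(BJ)/ma-def2-SVP (with p functions on hydrogen) in a conductor-like polarizable continuum model of water that comes to -35.4 kcal/mol. The products, once apart, give a reaction energy in electronic energy between the separate, relaxed molecules of the two sides at ωB97M-V/def2-TZVP//B3LYP-D3(BJ)/ma-def2-SVP (with p functions on hydrogen) in a conductor-like polarizable continuum model of water that comes to -32.4 kcal/mol. The blind forecast of -36.0 kcal/mol for the reaction energy in electronic energy between the separate, relaxed molecules of the two sides at ωB97M-V/def2-TZVP//B3LYP-D3(BJ)/ma-def2-SVP (with p functions on hydrogen) in a conductor-like polarizable continuum model of water lies 3.6 kcal/mol under the calculated value.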